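`C/[N:6]=[N+:7](\C)[N-:4]C(=O)C(F)(F)F.CO[C:1]#[C:3]C>>CO[C:1]1=[C:3](C)[N:4](C(=O)C(F)(F)F)[N:7](C)[N:6]1C`

`COC(=O)[N-:4]/[N+:7](C)=[N:6]/C.CO[C:1]#[C:3]C>>COC(=O)[N:4]1[N:7](C)[N:6](C)[C:1](OC)=[C:3]1C`

The pair shown is made of two reactions of a single class: each time, from left to right as drawn, a 1,3-dipolar cycloaddition of an azimine to an alkyne.

The trifluoroacetyl member and the methoxycarbonyl member differ at a single position, the group on N4: a trifluoroacetyl group in the trifluoroacetyl member, a methoxycarbonyl group in the methoxycarbonyl member. In each member the left-hand side holds two molecules. One is an open chain of three nitrogen atoms, N6, N7 and N4, with a methyl group on N6 and another on N7; N6 and N7 are joined by a double bond, N7 carries a formal positive charge and N4 a formal negative charge. The other molecule is an alkyne whose triple bond joins C1, which bears a methoxy group, to C3, which bears a methyl group. The right-hand side holds one molecule, a five-membered ring running C1, C3, N4, N7, N6 and back to C1, with no formal charges. Two bonds are new on this side: N6-C1 forms and N4-C3 forms. C1-C3 drops to a double bond, and N6-N7 drops to a single bond. The changed group sits directly on N4, an atom whose bonds change: on the left-hand side at the negatively charged end of the nitrogen chain, on the right-hand side on the ring nitrogen between C3 and N7. Its carbonyl carbon is the atom bonded to N4, and the trifluoromethyl group of the one member and the methoxy group of the other stand one atom further off.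

Either member's reaction energy is a difference between the separate, relaxed molecules of the two sides: right-hand side less left-hand side; the four numbers rest on the structures optimised at B3LYP-D3(BJ)/def2-SVP, on which the harmonic frequencies are computed at the same level; lower means more negative or less positive, and a lower member is named only where the two differ by more than 1.0 kcal/mol; the four reaction energies are computed at B3LYP-D3(BJ)/def2-SVP for the gas phase; free energy is meant at 298.15 K, with each molecule as an ideal gas at 1 atm; two molecules end as one in both reactions: translation and rotation are given up for vibration, a loss of entropy that the free energy counts and the electronic energy does not. Taken in electronic energy, the reaction energy is -71.4 kcal/mol in the trifluoroacetyl member's case and -71.0 kcal/mol in the methoxycarbonyl member's, 0.4 kcal/mol from each other: no lower member is named. The trifluoroacetyl member has a reaction energy of -50.9 kcal/mol in free energy, the methoxycarbonyl member one of -52.3 kcal/mol: the methoxycarbonyl member is lower in reaction energy by 1.4 kcal/mol. Subtracting the trifluoroacetyl member's reaction energy from the methoxycarbonyl member's gives the energy of a formal exchange: the methoxycarbonyl member's reaction forwards, the trifluoroacetyl member's backwards. From electronic energy to free energy, +20.5 kcal/mol is the shift of the trifluoroacetyl member's reaction energy and +18.7 kcal/mol that of the methoxycarbonyl member's; with its sign, the difference is +0.4 kcal/mol before and -1.4 kcal/mol after the change, 1.8 kcal/mol apart. For 570 counted pairs from 377 reactions of the class, a reaction energy shifts by 17.1 kcal/mol in the median, a difference by 0.7 kcal/mol (sizes only); eight in ten differences change by 1.3 kcal/mol at most; 447 pairs can be ranked in electronic energy, and in free energy the ranking is unchanged in 418, reversed in 1 and lost, as too close, in 28; the pairs counted for the class include this pair. For a pair of the class that was not counted, the difference in electronic energy is kept as the estimate in free energy, with 1.3 kcal/mol either way covering eight cases out of ten; the ranking is kept in 418 of 447 ranked pairs; one reaction energy alone shifts by 17.1 kcal/mol in the median, at least double the 0.7 kcal/mol of a difference; whether the harmonic treatment is right in itself, these counts do not say. Held against that rule, this pair's difference changes by 1.8 kcal/mol, outside the rule's 1.3 kcal/mol; and a ranking is possible in free energy (the methoxycarbonyl member lower) but not in electronic energy.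

How often such an estimate holds was counted on some computed cases of the class; for further cases it may hold less often.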